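`C/[C:9](=[CH:2]/[C-:6]=[NH2+:7])[CH:4]1O[CH2:3]1`

Two bonds carry this reaction, and each has to be accounted for. C3-C6 forms, and C3-C4 breaks. The reactant is `C/[C:9](=[CH:2]/[C-:6]=[NH2+:7])[CH:4]1O[CH2:3]1`, the product `C[C:9]1=[CH:4]O[CH2:3][C:6]([NH2:7])=[CH:2]1`.

What do the drawings alone say? In the reactant C3 and C4 sit with an oxygen atom in a ring of three atoms. C4 is attached to C9, which bears a methyl group and is drawn with a double bond to C2. C2 is joined to C6, the carbon with the formal negative charge, and C6 is drawn with a double bond to N7, which carries the formal positive charge. In the product C3 is still bonded to the oxygen atom, and the oxygen atom is still bonded to C4, so the small ring has opened into a ring of six atoms. The formal charges are gone. The reacting atoms C3, C4, C9, C2 and C6 form a ring of five atoms at the transition state.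

The drawings stop there, and a sceptic has questions left. How high is the barrier? Where on the path does the transition state lie? Do the bonds change in one stage or in several? What do the two bonds look like at the start of their change, and what near its end?

Any talk of how far a bond has come needs a yardstick: the charges are IAO charges and the bond orders are of Wiberg's kind, in the IAO basis. Any energy needs a convention as well: energies are given in electronic energy at B3LYP-D3(BJ)/def2-SVP in the gas phase, unless something else is named, and a barrier is counted from the minimum at the reactant end of the path.

Begin at the reactant end and look at the distance between C3 and C6 and at the ring bond of C3. The calculation gives that at 1% of the stretch of the path in which the bonds change the electronic energy at B3LYP-D3(BJ)/def2-SVP in the gas phase is 23.4 kcal/mol above the minimum at the reactant end of the path, with C3-C6 at 2.44 Å (bond order 0.08), C3-C4 at 1.52 Å (0.93).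

Next to be known is the place of the saddle point. According to the calculation, the transition state lies at 30% of the stretch of the path in which the bonds change. The geometry there is worth a look, with the same two contacts in view: at 30% of the stretch of the path in which the bonds change the electronic energy at B3LYP-D3(BJ)/def2-SVP in the gas phase is 36.1 kcal/mol above the minimum at the reactant end of the path, with C3-C6 at 2.24 Å (bond order 0.32), C3-C4 at 1.75 Å (0.61). As a verdict on its position, judged by how far the bond changes have come, the transition state is early.

How high is the top, then? The calculation gives a barrier in electronic energy above the minimum at the reactant end of the path at B3LYP-D3(BJ)/def2-SVP in the gas phase that comes to 36.1 kcal/mol. A second level on the same geometry gives a barrier in electronic energy above the minimum at the reactant end of the path at ωB97M-V/def2-TZVP//B3LYP-D3(BJ)/def2-SVP in the gas phase that comes to 40.9 kcal/mol.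

Is there any pause between the events? The calculation finds that along the path the bonds change in one stage. The midpoints of the two bonds can each be located. By the calculation, C3-C4 is half changed at 36% of the stretch of the path in which the bonds change, and C3-C6 is half changed at 42% of that stretch.

What remains is the product side of the path. The things to check there are the contact of C3 with its new partner, its contact with its old one, and the energy. The calculation gives that at 77% of the stretch of the path in which the bonds change the electronic energy at B3LYP-D3(BJ)/def2-SVP in the gas phase is -8.9 kcal/mol above the minimum at the reactant end of the path, with C3-C6 at 1.92 Å (bond order 0.80), C3-C4 at 2.13 Å (0.05).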